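The bonds to settle are those in `CC(=O)O[C:1]1=[C:9](C#N)[C:5](=[O:8])[C:7](=[O:3])[O:4]1>>CC(=O)O[C:1]([C:9](C#N)=[C:5]=[O:8])=[O:4].[C-:7]#[O+:3]`: none is made, and two are broken, O4-C7 and C7-C5.

The step drawn here, read from left to right, is a loss of carbon monoxide from a furan-2,3-dione to an alpha-oxoketene.

On the left stands a five-membered ring of C1, C9, C5, C7 and O4. C7 carries O3 and C5 carries O8, so two carbonyl groups stand next to each other in the ring. C1 bears the acetoxy group and C9 the cyano group, and these two ring carbons share the double bond. Cutting O4-C7 and C7-C5 frees C7 with O3 as carbon monoxide and leaves an open chain. In the same step O4-C1 rises to a double bond, C5-C9 rises to a double bond, C7-O3 rises to a triple bond, and C9-C1 drops to a single bond. C5 then stands between C9 and O8 as the ketene carbon.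

The saddle point and the minima on either side were optimised at B3LYP-D3(BJ)/def2-SVP in the gas phase, and every other level here is a single point on those structures. How high is the saddle point on the way out for carbon monoxide? How far does that figure differ from level to level? And what is the reaction energy at each of them?

Here the level is B3LYP-D3(BJ)/def2-SVP in the gas phase, energies are told in electronic energy and a barrier is measured from the reactant at its lowest located minimum, save where something else is named. For the barrier, keeping the structures of the saddle point and of the minima on both sides as B3LYP-D3(BJ)/def2-SVP gave them, the barrier in electronic energy above the reactant at its lowest located minimum in the gas phase is 19.7 kcal/mol at B3LYP-D3(BJ)/def2-SVP, 18.6 kcal/mol at B3LYP/6-31G(d), 16.4 kcal/mol at B3LYP-D3(BJ)/def2-TZVP, 18.5 kcal/mol at ωB97M-V/def2-TZVP, 23.6 kcal/mol at ωB97X-D/def2-SVP and 20.6 kcal/mol at ωB97X-D/def2-TZVP.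

Now the reaction energies, with carbon monoxide and the ketene product apart. The calculation gives a 14.3 kcal/mol reaction energy at B3LYP-D3(BJ)/def2-SVP in the gas phase, in electronic energy, between the separate, relaxed molecules of the two sides. Beside it stand an 11.4 kcal/mol reaction energy at B3LYP/6-31G(d)//B3LYP-D3(BJ)/def2-SVP in the gas phase, in electronic energy, between the separate, relaxed molecules of the two sides and an 8.1 kcal/mol reaction energy at B3LYP-D3(BJ)/def2-TZVP//B3LYP-D3(BJ)/def2-SVP in the gas phase, in electronic energy, between the separate, relaxed molecules of the two sides. The remaining entries for this ring opening are a 7.0 kcal/mol reaction energy at ωB97M-V/def2-TZVP//B3LYP-D3(BJ)/def2-SVP in the gas phase, in electronic energy, between the separate, relaxed molecules of the two sides, a 14.9 kcal/mol reaction energy at ωB97X-D/def2-SVP//B3LYP-D3(BJ)/def2-SVP in the gas phase, in electronic energy, between the separate, relaxed molecules of the two sides and a 9.3 kcal/mol reaction energy at ωB97X-D/def2-TZVP//B3LYP-D3(BJ)/def2-SVP in the gas phase, in electronic energy, between the separate, relaxed molecules of the two sides.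

Now each level against the one that produced the structures, taking the barrier alone and keeping the same order as before. To start, in electronic energy in the gas phase, the change from B3LYP-D3(BJ)/def2-SVP to B3LYP/6-31G(d)//B3LYP-D3(BJ)/def2-SVP lowers the barrier, counted from the reactant at its lowest located minimum, by 1.1 kcal/mol. Next, in electronic energy in the gas phase, the change from B3LYP-D3(BJ)/def2-SVP to B3LYP-D3(BJ)/def2-TZVP//B3LYP-D3(BJ)/def2-SVP lowers the barrier, counted from the reactant at its lowest located minimum, by 3.3 kcal/mol. The third entry runs the same way: in electronic energy in the gas phase, the change from B3LYP-D3(BJ)/def2-SVP to ωB97M-V/def2-TZVP//B3LYP-D3(BJ)/def2-SVP lowers the barrier, counted from the reactant at its lowest located minimum, by 1.2 kcal/mol. Then, in electronic energy in the gas phase, the change from B3LYP-D3(BJ)/def2-SVP to ωB97X-D/def2-SVP//B3LYP-D3(BJ)/def2-SVP raises the barrier, counted from the reactant at its lowest located minimum, by 3.9 kcal/mol. For the final entry, in electronic energy in the gas phase, the change from B3LYP-D3(BJ)/def2-SVP to ωB97X-D/def2-TZVP//B3LYP-D3(BJ)/def2-SVP moves the barrier, counted from the reactant at its lowest located minimum, by 0.9 kcal/mol: the two values count as about the same.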